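The bonds at stake in `N[C@H:1]1[CH2:6][C@@H:3](N)[CH2:2]1>>N[CH:1]=[CH2:2].N[CH:3]=[CH2:6]` are C1-C6 and C3-C2, which break, and C1-C2 and C3-C6, which rise to double bonds. Two carbon-carbon bonds break and two carbon-carbon single bonds become double bonds: this step and the other members of its class, steps that start from one molecule, taken from two public data sets and computed anew, share this pattern of bonds. In the steps of one class the same bonds change and the same ones share an atom; the members have at most 10 non-hydrogen atoms. The reactant is a cyclobutane whose four ring carbons run C1, C6, C3, C2 and back to C1. C1 and C3 share no bond, and neither do C2 and C6. C1 and C3 each carry one hydrogen and one amino group, and both are drawn as stereocentres. C2 and C6 are methylene carbons with two hydrogens apiece. The two bonds that break share no atom, and each of the two that gain double-bond character shares an atom with both of them. At the saddle point the reacting atoms C1, C2, C3 and C6 form a ring of four atoms. The products are two molecules of ethenamine: in one, C1 bears the amino group and a double bond to the methylene end C2; in the other, C3 bears the amino group and a double bond to the methylene end C6. B3LYP-D3(BJ)/def2-SVP, gas phase, for energies, geometries and harmonic frequencies alike; in this class one molecule passes through the saddle point, and both barriers count from the minimum at the reactant end of the path. The zero-point energy is the vibrational energy left at absolute zero; the saddle point's share less the starting point's is added to the electronic barrier. A correction of -4.4 kcal/mol leads from this step's barrier of 70.7 kcal/mol in electronic energy to 66.3 kcal/mol with zero-point energy. 63 steps counted for the class: a median correction of -3.1 kcal/mol, four in five between -4.4 kcal/mol and -2.0 kcal/mol; this step's correction lies at the lower end of that range. With only the electronic barrier of a further step in hand: take off 3.1 kcal/mol, keep 1.3 kcal/mol as margin; at least four of five counted steps lay inside. What the median correction gives here, 67.6 kcal/mol, misses the computed 66.3 kcal/mol by 1.3 kcal/mol: inside the margin. On the same geometries the more reliable ωB97M-V/def2-TZVP gives this step an electronic barrier of 78.8 kcal/mol.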